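Student: When people quote "the barrier" of a step like this one, which number do they mean?

Tutor: Let us begin with the structures: `C[C:6]([CH:1]=[CH2:3])=[CH2:8].CC(C)C(=O)[CH:4]=[CH2:7]>>CC(C)C(=O)[C@H:4]1[CH2:3][CH:1]=[C:6](C)[CH2:8][CH2:7]1`. In the first molecule, C6 carries a methyl group, with C1 and the methylene end C8 as its neighbours, and C3 is the other methylene end. In the second molecule, C4 carries a carbonyl group that also bears an isopropyl group, and C7 is a methylene end. C3-C4 forms and C8-C7 forms, so a six-membered ring closes. C3-C1, C6-C8 and C4-C7 each drop to a single bond, and C1-C6 rises to a double bond. As drawn, from left to right, this step is a Diels-Alder reaction. The transition state is exo, with the carbonyl group s-cis to the C4-C7 double bond and the reacting atoms in a ring of six atoms.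

So how high is that saddle point? From which starting point is its height counted? And what happens to the number when the method changes?

We need a convention for the energies: here the level is ωB97M-V/def2-TZVP//B3LYP-D3(BJ)/def2-SVP in the gas phase, energies are told in electronic energy and a barrier is measured from the separated molecules, save where something else is named. Counted that way, the calculation gives a barrier of 16.6 kcal/mol in electronic energy above the separated molecules at ωB97M-V/def2-TZVP//B3LYP-D3(BJ)/def2-SVP in the gas phase.

Now the starting point: the same saddle point also has a barrier of 18.3 kcal/mol in electronic energy above the complex of the two partners at ωB97M-V/def2-TZVP//B3LYP-D3(BJ)/def2-SVP in the gas phase.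

Now take the level on which the geometries were optimised. Counted from the complex of the two partners the barrier in electronic energy at B3LYP-D3(BJ)/def2-SVP in the gas phase is 2.9 kcal/mol higher than counted from the separated molecules. The depth of the complex is no sharp number here: in a double-zeta basis close partners borrow each other's basis functions, and that lowers both the complex and the transition state by a few kcal/mol against the separated molecules.

What happens when the structures stay put and the method changes? On the geometries optimised at B3LYP-D3(BJ)/def2-SVP, the saddle point's and those of the minima on both sides, the barrier in electronic energy above the separated molecules in the gas phase comes to 9.4 kcal/mol at B3LYP-D3(BJ)/def2-SVP, 8.8 kcal/mol at B3LYP-D3(BJ)/6-31G(d), 15.6 kcal/mol at M06-2X/def2-TZVP and 16.6 kcal/mol at ωB97M-V/def2-TZVP. Take the shifts one at a time. Set against B3LYP-D3(BJ)/def2-SVP, B3LYP-D3(BJ)/6-31G(d)//B3LYP-D3(BJ)/def2-SVP moves the barrier, counted from the separated molecules, by 0.6 kcal/mol: the two values count as about the same; both barriers are in electronic energy in the gas phase. In the second case, set against B3LYP-D3(BJ)/def2-SVP, M06-2X/def2-TZVP//B3LYP-D3(BJ)/def2-SVP raises the barrier, counted from the separated molecules, by 6.2 kcal/mol; both barriers are in electronic energy in the gas phase.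

Does the medium move the saddle point? Take one solvent with its two continuum models: at B3LYP-D3(BJ)/def2-SVP, in electronic energy, a conductor-like polarizable continuum model of acetonitrile in place of the gas phase moves the barrier, counted from the separated molecules, by 0.5 kcal/mol: the two values count as about the same; at B3LYP-D3(BJ)/def2-SVP, in electronic energy, the SMD (solvation model based on density) continuum model of acetonitrile in place of the gas phase moves the barrier, counted from the separated molecules, by 0.2 kcal/mol: the two values count as about the same. Then comes the other solvent, again with both models: at B3LYP-D3(BJ)/def2-SVP, in electronic energy, a conductor-like polarizable continuum model of toluene in place of the gas phase moves the barrier, counted from the separated molecules, by 0.3 kcal/mol: the two values count as about the same; at B3LYP-D3(BJ)/def2-SVP, in electronic energy, the SMD (solvation model based on density) continuum model of toluene in place of the gas phase moves the barrier, counted from the separated molecules, by 0.2 kcal/mol: the two values count as about the same.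

Where does the step lead? The path has a -40.4 kcal/mol reaction energy in electronic energy between the minima at the two ends of the path at ωB97M-V/def2-TZVP//B3LYP-D3(BJ)/def2-SVP in the gas phase. It also has a -38.5 kcal/mol reaction energy in electronic energy between the minima at the two ends of the path at B3LYP-D3(BJ)/def2-SVP in the gas phase.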